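Student: Looking at `C[N-:2][N+:4]#[C:6]C1CC1.COC(=O)[C:8]#[N:3]>>COC(=O)[c:8]1[n:2](C)[n:4][c:6](C2CC2)[n:3]1`, what happens in this step, and how do the two molecules get from one side of the arrow to the other?

Tutor: Begin with the frontier orbitals, and with who is who: partner A is `C[N-:2][N+:4]#[C:6]C1CC1`, which bears N2, N4 and C6, and partner B is `COC(=O)[C:8]#[N:3]`, which bears N3 and C8. Partner A has the HOMO of partner A at -5.7 eV at B3LYP-D3(BJ)/def2-SVP, and beside it stands the LUMO of partner A at -0.2 eV at B3LYP-D3(BJ)/def2-SVP. Partner B has the HOMO of partner B at -8.9 eV at B3LYP-D3(BJ)/def2-SVP, together with the LUMO of partner B at -2.1 eV at B3LYP-D3(BJ)/def2-SVP. Pairing the orbitals of one partner with those of the other, the gap from the HOMO of partner A to the LUMO of partner B at B3LYP-D3(BJ)/def2-SVP, 3.6 eV, is smaller than the gap from the HOMO of partner B to the LUMO of partner A at B3LYP-D3(BJ)/def2-SVP, 8.6 eV. Keep that pairing in mind, and we will come back to the electrons.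

As drawn, from left to right, this step is a 1,3-dipolar cycloaddition of a nitrile imine to a cyano group.

Now read the structures. Partner A carries a methyl group on N2 and a cyclopropyl group on C6, with N4 standing between those two atoms. Partner B carries its ester group on C8. Two bonds form, C6-N3 and N2-C8. The product holds a five-membered ring. Both C6-N4 and N3-C8 are drawn as triple bonds on the left. So the questions are these. Does one new bond run ahead of the other? Where between the two sides does the saddle point lie? Which partner gives up electrons, and what does it cost to bend each partner into shape?

Take the geometry. The optimised saddle point has 2.21 Å for C6-N3 and 2.20 Å for N2-C8 at the transition state. The path closes with a C6-N3 distance of 1.36 Å at the product end of the path and an N2-C8 distance of 1.36 Å. Charges are IAO charges and bond orders are Wiberg bond orders in the IAO basis, at B3LYP-D3(BJ)/def2-SVP. Along the path N2-C8 and C6-N3 change together, and along the path the bonds change in one stage. On average the two forming bonds stand at 19% of their change in bond order at the transition state, and the transition state is early. The saddle point also has C6-N4 with a bond order of 2.12 at the transition state and N3-C8 with a bond order of 2.57.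

What about the electrons? Partner A has given up 0.18 e of charge at the transition state, and partner B has taken up 0.18 e of charge at the transition state. On the atoms, N2 starts the path with a charge of -0.32 e on N2 at the reactant end of the path and reaches a charge of -0.24 e on N2 at the transition state.

Now the energies. Unless something else is named, an energy here is an electronic energy at B3LYP-D3(BJ)/def2-TZVP on geometries from B3LYP-D3(BJ)/def2-SVP in the gas phase and a barrier is counted from the separated molecules. What does the bending cost? The electronic distortion energy of partner B at B3LYP-D3(BJ)/def2-SVP in the gas phase, 4.4 kcal/mol, is smaller than that of partner A, 13.5 kcal/mol. Set against that cost, the contact of the two partners brings an electronic interaction energy of -20.9 kcal/mol between the two distorted partners at the transition state at B3LYP-D3(BJ)/def2-SVP in the gas phase.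

How high is the barrier, then? The calculation gives a -0.1 kcal/mol barrier in electronic energy above the separated molecules at B3LYP-D3(BJ)/def2-TZVP//B3LYP-D3(BJ)/def2-SVP in the gas phase, and beside it stands an 8.5 kcal/mol barrier in electronic energy above the complex of the two partners at B3LYP-D3(BJ)/def2-TZVP//B3LYP-D3(BJ)/def2-SVP in the gas phase.

The minus sign means that the saddle point lies below the separated molecules, which first bind to a complex 8.6 kcal/mol below them.

And where does the step end? It closes with a reaction energy of -85.2 kcal/mol in electronic energy between the separate, relaxed molecules of the two sides at B3LYP-D3(BJ)/def2-TZVP//B3LYP-D3(BJ)/def2-SVP in the gas phase.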